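Which bonds change in `C/[N+:2]([CH2-:6])=[CH:8]/C#N.C[C:7]#[C:5]C#N>>C[N:2]1[CH2:6][C:7](C)=[C:5](C#N)[C@H:8]1C#N`, and what barrier belongs to this step in two calculations on one set of geometries? A cyano group sits on C8 of the left-hand molecule, and a methyl group sits on N2, the atom between C8 and C6. C6 is a methylene end with a formal negative charge. N2 carries the formal positive charge and a double bond to C8, and the remaining substituent on C8 is one hydrogen. The right-hand molecule is a chain of methyl group, C7, C5 and cyano group: C7 bears the methyl group, C5 bears the cyano group, and C5-C7 is a triple bond. As drawn, from left to right, this step is a 1,3-dipolar cycloaddition of an azomethine ylide to an alkyne.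

The atoms that meet the alkyne are the two ends of the ylide, C6 and C8, with N2 between them. C6 joins C7, so C6-C7 is a new bond between the methylene end and the methyl-bearing carbon of the alkyne. C8 joins C5, so C8-C5 is a new bond between the two carbons that bear cyano groups. Two bonds form, and none breaks as drawn. The product `C[C:7]1=[C:5](C#N)[C@@H:8](C#N)[N:2](C)[CH2:6]1` holds a new five-membered ring of N2, C6, C7, C5 and C8, and the triple bond of the alkyne is now the ring's one carbon-carbon double bond. N2 is a neutral nitrogen with three single bonds and its methyl group still in place, and both formal charges are gone. C8 now bears hydrogen, cyano, N2 and C5, and is a stereocentre drawn in one configuration.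

The geometries come from B3LYP-D3(BJ)/def2-SVP; the barriers, electronic energies in the gas phase, count from the complex of the two partners. Counted from the separated molecules this step's barrier at B3LYP-D3(BJ)/def2-SVP is 0.1 kcal/mol: the two first bind to a complex 11.5 kcal/mol below them, and it is from that complex that the climb to the saddle point starts; so the barriers here count from it. The depth of the complex is no sharp number here: in a double-zeta basis close partners borrow each other's basis functions, and that lowers both the complex and the transition state by a few kcal/mol against the separated molecules. 11.6 kcal/mol at B3LYP-D3(BJ)/def2-SVP, 12.0 kcal/mol at B3LYP-D3(BJ)/def2-TZVP: this step's barrier moves by +0.4 kcal/mol between the two. Its class, 137 steps computed alike, has a median of +0.9 kcal/mol for that change, with eight of ten from +0.2 kcal/mol to +1.4 kcal/mol: this step lies inside that span. What to allow for on a next step of this class computed alike: 0.7 kcal/mol around the barrier at B3LYP-D3(BJ)/def2-SVP with the class's median added, as in eight of ten or more of these steps. For this step too the sum came within the allowance: 12.5 kcal/mol, 0.5 kcal/mol from its barrier at B3LYP-D3(BJ)/def2-TZVP; with nothing added the two barriers lie 0.4 kcal/mol apart; this step is one of the 137 steps counted.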